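Let us put the step on the board: `c12c(cc(C)c[n:1]1)cc(cc2N[C@@H](CCCN)C)OC.[CH3:5][Br:9]>>c1c(c2c(cc(c[n+:1]2[CH3:5])C)cc1OC)N[C@H](C)CCCN.[Br-:9]`. We read the left side. N1 is a ring nitrogen with two ring neighbours. One is a carbon bearing one hydrogen, and the next carbon round the ring carries a methyl group. The other is a ring-fusion carbon, and beside it stands the ring carbon that bears the secondary amine side chain, with a primary amine at the tip of that chain. The partner is plain: C5 carries three hydrogens and Br9. Between the two sides, N1-C5 forms and C5-Br9 breaks. In the product N1 bears a formal positive charge and Br9 is bromide.

The drawing shows a halide displacement at carbon by the ring nitrogen of a pyridine-type ring.

How high is the saddle point of this step? Which kind of energy are we quoting, and from where do we count it? For a first height, barriers start from the separate molecules, in gas-phase electronic energy, unless said otherwise. Behind both geometries and energies stands the neural network potential OrbMol v2. On that footing the step has a 23.5 kcal/mol barrier, in electronic energy, above the separated molecules. The barrier rests on one initial conformer.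

Now the kind of energy: what becomes of this number in free energy? The treatment of low modes after Grimme places the entropy of each vibration between that of a harmonic oscillator and that of a free rotor, the softer the vibration the closer to the rotor, while zero-point energy and enthalpy stay harmonic. With that treatment, in free energy (Grimme's treatment of low modes, 1 atm and 298 K), the barrier from the isolated molecules lies 14.8 kcal/mol higher than in electronic energy. The same saddle point then carries a 38.3 kcal/mol barrier, in free energy, above the isolated molecules.

Two partners also offer us a second zero. How far apart do the two zeros lie? Here counting from the two partners' complex instead of the isolated molecules puts 8.0 kcal/mol on the electronic barrier. The step then shows a 31.5 kcal/mol barrier, in electronic energy, above the two partners' complex. And what does free energy give on this second count? The saddle point has a 33.9 kcal/mol barrier, in free energy, above the partners' complex. The potential approximates ωB97M-V in def2-TZVPD.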